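`COc1ccc([C+]([CH:7]=[CH2:9])[CH:6]=[CH2:4])cc1>>COc1ccc(C2=[CH:6][CH2:4][CH2:9][CH+:7]2)cc1`

`c1cc([C+]([CH:7]=[CH2:9])[CH:6]=[CH2:4])co1>>c1cc(C2=[CH:6][CH2:4][CH2:9][CH+:7]2)co1`

Read from left to right, both reactions drawn here are of one class: each is a 4 pi electrocyclic ring closure of a pentadienyl cation.

What stays the same in both is the working part of the molecule: an unlabelled central carbon with a formal positive charge, carrying two vinyl arms and one ring group. One arm runs from C6 to its methylene end, C4; the other runs from C7 to its methylene end, C9. In the 4-methoxyphenyl member and the 3-furyl member alike, those two methylene ends join, and C9-C4 forms as the new bond. No bond breaks. C6-C4 drops to a single bond, and so does C9-C7. In the drawn product, the central carbon is double-bonded to C6, and the positive charge stands on C7.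

The one group that changes is the ring on the central carbon. The 4-methoxyphenyl member has a benzene ring with a methoxy group opposite the point of attachment. The 3-furyl member has a furan ring, joined through a carbon that is not bonded to oxygen. Either group sits on the central carbon, next to C6 and C7 and one atom further off from C4 and C9. Each product is a cation with a ring of five carbons, and the ring group stays in place on it.

All barriers here are electronic energies in the gas phase; both members' barriers are counted from the reactant at its lowest located minimum; both levels use one set of geometries, optimised at B3LYP-D3(BJ)/def2-SVP; a gap is called only where it is larger than 1.0 kcal/mol.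

At M06-2X/def2-TZVP the calculation gives 17.3 kcal/mol for the 4-methoxyphenyl member and 15.2 kcal/mol for the 3-furyl member: the 3-furyl member has the lower barrier, by 2.1 kcal/mol.

The barriers at ωB97M-V/def2-TZVP are 16.3 kcal/mol for the 4-methoxyphenyl member and 14.3 kcal/mol for the 3-furyl member, a gap of 2.0 kcal/mol with the 3-furyl member as the lower.

The 4-methoxyphenyl member's barrier moves by -1.0 kcal/mol from M06-2X/def2-TZVP to ωB97M-V/def2-TZVP, the 3-furyl member's by -0.9 kcal/mol; with its sign, as the 3-furyl member's barrier less the 4-methoxyphenyl member's, the gap reads -2.1 kcal/mol and then -2.0 kcal/mol: a move of 0.1 kcal/mol.

Over 44 counted pairs, made of 31 reactions of this class, a gap moves by 0.2 kcal/mol in the median where a barrier moves by 0.9 kcal/mol (sizes alone), and by 0.4 kcal/mol or less in eight pairs of ten; the order that is called at M06-2X/def2-TZVP, in 39 pairs, stands at ωB97M-V/def2-TZVP in 37, is turned round in none and is too close to call in 2; the count takes in this pair too.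

For a further pair of this class, what the gap is at M06-2X/def2-TZVP serves as the estimate at ωB97M-V/def2-TZVP, and eight of ten stay within 0.4 kcal/mol of that; a single barrier is another matter: its median move, 0.9 kcal/mol, is at least twice the gap's, 0.2 kcal/mol; what is counted is what the change of level does to a pair's gap, not the error of either level.

Here the gap moves by 0.1 kcal/mol, which is within the allowance of 0.4 kcal/mol; the order of the two holds, with the 3-furyl member the lower at M06-2X/def2-TZVP as at ωB97M-V/def2-TZVP.

How often such an estimate holds was counted on some computed cases of the class; for further cases it may hold less often.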